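`C1CC1[C:4]([CH:6]=[CH2:1])=[CH2:3].N#C[C:7](C#N)=[CH2:9]`

I start with the ring of six reacting atoms at the transition state, C1, C6, C4, C3, C7 and C9, in `C1CC1[C:4]([CH:6]=[CH2:1])=[CH2:3].N#C[C:7](C#N)=[CH2:9]>>N#C[C:7]1(C#N)[CH2:3][C:4](C2CC2)=[CH:6][CH2:1][CH2:9]1`. C4 carries the cyclopropyl group. C7 carries two cyano groups. Two bonds form: C1-C9 and C3-C7. C6-C4 rises to a double bond. C1-C6 drops to a single bond. C4-C3 drops to a single bond. C9-C7 drops to a single bond. As drawn, from left to right, this step is a Diels-Alder reaction.

Now the climb. How high is it? And which number do I call the barrier, when one saddle point can carry several? I fix my starting convention. What follows is electronic energy at ωB97M-V/def2-TZVP on geometries from B3LYP-D3(BJ)/def2-SVP in the gas phase, with each barrier counted from the separated molecules, wherever nothing else is named. On that footing, the calculation places this saddle point at a barrier of 12.9 kcal/mol at ωB97M-V/def2-TZVP//B3LYP-D3(BJ)/def2-SVP in the gas phase, in electronic energy, above the separated molecules.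

I go through the kinds of energy one at a time. With zero-point energy, I write down a barrier of 14.4 kcal/mol at ωB97M-V/def2-TZVP//B3LYP-D3(BJ)/def2-SVP in the gas phase, in electronic energy with zero-point energy, above the separated molecules. The enthalpy of activation is the enthalpy of the saddle point minus that of the separated molecules. For this step I note a barrier of 13.8 kcal/mol at ωB97M-V/def2-TZVP//B3LYP-D3(BJ)/def2-SVP in the gas phase, in enthalpy, above the separated molecules. Free energy comes next, and I record a barrier of 27.0 kcal/mol at ωB97M-V/def2-TZVP//B3LYP-D3(BJ)/def2-SVP in the gas phase, in free energy (harmonic, 1 atm), above the separated molecules. The treatment of low modes brings me to a barrier of 27.8 kcal/mol at ωB97M-V/def2-TZVP//B3LYP-D3(BJ)/def2-SVP in the gas phase, in free energy (low modes after Grimme, 1 atm), above the separated molecules. The standard state is my last change here. Harmonic modes give a barrier of 25.1 kcal/mol at ωB97M-V/def2-TZVP//B3LYP-D3(BJ)/def2-SVP in the gas phase, in free energy (harmonic, 1 M), above the separated molecules, and the Grimme treatment gives a barrier of 25.9 kcal/mol at ωB97M-V/def2-TZVP//B3LYP-D3(BJ)/def2-SVP in the gas phase, in free energy (low modes after Grimme, 1 M), above the separated molecules.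

I keep the geometries and change the method. What does each one give? One set of structures, the saddle point and the minima on both sides as optimised at B3LYP-D3(BJ)/def2-SVP, gives a barrier in electronic energy above the separated molecules in the gas phase of 5.6 kcal/mol at B3LYP-D3(BJ)/def2-SVP, 14.4 kcal/mol at B3LYP/6-31G(d), 8.7 kcal/mol at M06-2X/6-31G(d), 9.7 kcal/mol at ωB97X-D/def2-SVP and 12.9 kcal/mol at ωB97M-V/def2-TZVP. I take the shifts one by one. First, set against B3LYP-D3(BJ)/def2-SVP, B3LYP/6-31G(d)//B3LYP-D3(BJ)/def2-SVP raises the barrier, counted from the separated molecules, by 8.8 kcal/mol; both barriers are in electronic energy in the gas phase. Second, set against B3LYP-D3(BJ)/def2-SVP, M06-2X/6-31G(d)//B3LYP-D3(BJ)/def2-SVP raises the barrier, counted from the separated molecules, by 3.1 kcal/mol; both barriers are in electronic energy in the gas phase. Third, set against B3LYP-D3(BJ)/def2-SVP, ωB97X-D/def2-SVP//B3LYP-D3(BJ)/def2-SVP raises the barrier, counted from the separated molecules, by 4.1 kcal/mol; both barriers are in electronic energy in the gas phase.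

What happens with a continuum around the molecules? I begin with one model. The barrier, counted from the separated molecules, falls by 2.0 kcal/mol on the way from the gas phase into a conductor-like polarizable continuum model of acetonitrile, at B3LYP-D3(BJ)/def2-SVP, in electronic energy. I turn to a second model. The barrier, counted from the separated molecules, falls by 2.8 kcal/mol on the way from the gas phase into the SMD (solvation model based on density) continuum model of acetonitrile, at B3LYP-D3(BJ)/def2-SVP, in electronic energy. I finish with a second medium. The barrier, counted from the separated molecules, falls by 1.2 kcal/mol on the way from the gas phase into the SMD (solvation model based on density) continuum model of toluene, at B3LYP-D3(BJ)/def2-SVP, in electronic energy.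

Where does the step lead? It ends in the six-membered ring `N#C[C:7]1(C#N)[CH2:9][CH2:1][CH:6]=[C:4](C2CC2)[CH2:3]1`, with a double bond at C6-C4. The step has a reaction energy of -35.8 kcal/mol at B3LYP-D3(BJ)/def2-SVP in the gas phase, in electronic energy, between the minima at the two ends of the path. The step shows a reaction energy of -39.3 kcal/mol at ωB97M-V/def2-TZVP//B3LYP-D3(BJ)/def2-SVP in the gas phase, in electronic energy, between the minima at the two ends of the path.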